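In the reactant `C=[C:3]=[C:1](O)[CH:5]=[N+:7]=[CH-:9]` the carbon C1 bears a hydroxyl group and stands between two unsaturated arms. On one side C1 is doubly bonded to C3, the central carbon of an allene whose other end is a terminal methylene group. On the other side C1 is singly bonded to C5, a carbon with one hydrogen that is doubly bonded to N7. The nitrogen N7 carries a formal positive charge and is doubly bonded in turn to C9, a terminal carbon with one hydrogen and a formal negative charge. The chain C3, C1, C5, N7, C9 thus has an allene carbon at one end and the anionic carbon at the other.

In the product `C=[C:3]1[CH:9]=[N:7][CH:5]=[C:1]1O` these two ends are joined. The bond C3-C9 forms, and the drawn molecule holds a five-membered ring with the methylene group left outside it on C3 and the hydroxyl group still on C1. Within the chain, C1-C3 drops to a single bond, C1-C5 rises to a double bond, and C5-N7 drops to a single bond. The formal charges on N7 and C9 are gone in the product as drawn. At the saddle point the reacting atoms form a ring of five atoms.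

The saddle point and the minima on both sides of it were optimised at B3LYP-D3(BJ)/def2-SVP in the gas phase; the other levels are single points on those geometries. How high is the barrier to this ring closure, and by how much does its value differ when the level is exchanged? A convention comes before the energies: unless something else is named, an energy here is an electronic energy at B3LYP-D3(BJ)/def2-SVP in the gas phase, and a barrier is counted from the minimum at the reactant end of the path.

The shifts are taken in turn, beginning with the same method without its dispersion term: going from B3LYP-D3(BJ)/def2-SVP to B3LYP/def2-SVP//B3LYP-D3(BJ)/def2-SVP, in electronic energy in the gas phase, raises the barrier, counted from the minimum at the reactant end of the path, by 1.2 kcal/mol. For the remaining level, going from B3LYP-D3(BJ)/def2-SVP to ωB97M-V/def2-TZVP//B3LYP-D3(BJ)/def2-SVP, in electronic energy in the gas phase, lowers the barrier, counted from the minimum at the reactant end of the path, by 1.3 kcal/mol.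

The barriers themselves stand in the same order. For the closure of C3-C9 the geometry's own level yields a barrier of 8.7 kcal/mol in electronic energy above the minimum at the reactant end of the path at B3LYP-D3(BJ)/def2-SVP in the gas phase. The single point at the next level gives a barrier of 9.9 kcal/mol in electronic energy above the minimum at the reactant end of the path at B3LYP/def2-SVP//B3LYP-D3(BJ)/def2-SVP in the gas phase. At the last of the three levels the calculation finds a barrier of 7.4 kcal/mol in electronic energy above the minimum at the reactant end of the path at ωB97M-V/def2-TZVP//B3LYP-D3(BJ)/def2-SVP in the gas phase.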